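The bonds to make and break in this step can be read off the atom labels of `FC(F)(F)[N+:5]([CH-:7][CH:2]=[CH2:8])=[CH2:4]>>FC(F)(F)[N:5]1[CH:7]=[CH:2][CH2:8][CH2:4]1`. As drawn, from left to right, this step is a 1,5-electrocyclisation of a C-vinyl azomethine ylide. C4-C8 is the one bond that has to be made, and no bond on the list breaks outright. N5-C4 drops to a single bond, C2-C8 drops to a single bond, and C7-C2 rises to a double bond. No atom enters or leaves, so reactant and product are isomers. The reactant is an open chain whose backbone runs C4, N5, C7, C2, C8. C4 is a methylene end, with two hydrogens, double-bonded to N5. N5 carries the formal plus charge and, beyond its bonds to C4 and C7, the trifluoromethyl group. C7 carries the formal minus charge and one hydrogen, and a single bond joins it to C2 as drawn. C2 also has one hydrogen and is double-bonded to C8, the other methylene end, with two hydrogens. The two carbons that meet, C4 and C8, are the two ends of the chain, and neither has a substituent beyond its hydrogens. The three fluorines stand on the one carbon of the trifluoromethyl group, and none of that group's bonds is on the list. The product is a neutral five-membered ring closed by C4-C8, holding N5, C7, C2, C8 and C4. N5 now bears three single bonds, one of them to the trifluoromethyl group; C4 and C8 are now ring methylene groups; and C7 and C2, with one hydrogen each, form the ring's double bond. The geometries come from B3LYP-D3(BJ)/def2-SVP; the barriers, electronic energies in the gas phase, count from the reactant at its lowest located minimum. This step's barrier is 6.3 kcal/mol at B3LYP-D3(BJ)/def2-SVP and 6.6 kcal/mol at B3LYP-D3(BJ)/def2-TZVP: it moves by +0.3 kcal/mol. Of its class 49 steps are computed alike: for them that move has a median of +0.5 kcal/mol, and eight of ten lie between +0.3 kcal/mol and +1.0 kcal/mol: this step lies at the lower edge of that span. Between B3LYP-D3(BJ)/def2-SVP and B3LYP-D3(BJ)/def2-TZVP the class's median move is small, +0.5 kcal/mol: on a next step of this class computed alike it is the allowance that counts: 0.5 kcal/mol around the barrier at B3LYP-D3(BJ)/def2-SVP with the median added, as in eight of ten or more of these steps. For this step too the sum came within the allowance: 6.8 kcal/mol, 0.2 kcal/mol from its barrier at B3LYP-D3(BJ)/def2-TZVP; with nothing added the two barriers lie 0.3 kcal/mol apart; this step is itself among the 49 steps counted.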